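Six carbon atoms make up the ring in which the bonds change at the transition state. Four come from the diene `COB(OC)/[CH:8]=[CH:3]/[CH:6]=[CH2:7]`: C8, C3, C6 and C7. Two come from the alkyne `O=[N+]([O-])[C:4]#[C:5]C(F)(F)F`: C4 and C5. The diene chain ends at C7 in a methylene group and at C8 in a carbon that carries boron, and the boron in turn holds two methoxy groups. C4 of the alkyne carries the nitro group, and C5 carries the trifluoromethyl group.

Which alkyne carbon meets which end of the diene? The drawn structures allow two pairings, and each has a name. The ortho path runs `COB(OC)/[CH:8]=[CH:3]/[CH:6]=[CH2:7].O=[N+]([O-])[C:4]#[C:5]C(F)(F)F>>COB(OC)[C@H:8]1[CH:3]=[CH:6][CH2:7][C:5](C(F)(F)F)=[C:4]1[N+](=O)[O-]`, where the new bonds are C7-C5 and C8-C4. Its product has the nitro group on the ring carbon bonded to C8. The meta path runs `COB(OC)/[CH:8]=[CH:3]/[CH:6]=[CH2:7].O=[N+]([O-])[C:4]#[C:5]C(F)(F)F>>COB(OC)[C@@H:8]1[CH:3]=[CH:6][CH2:7][C:4]([N+](=O)[O-])=[C:5]1C(F)(F)F`, where the new bonds are C7-C4 and C8-C5. Its product has the trifluoromethyl group on the ring carbon bonded to C8.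

What do the two paths share? Each closes a ring of six carbons by forming two new bonds. In both products, C6-C3 rises to a double bond, C7-C6 and C3-C8 drop to single bonds, and C4-C5 drops to a double bond. The fork therefore lies only in the pairing of the ends, and three questions stay open: how far the new bonds have come, how high each barrier stands, and where the charge sits on the alkyne carbons.

Where on each path does the saddle point come? Throughout, by bond order is meant the Wiberg bond order in the IAO basis, by charge the IAO charge, at B3LYP-D3(BJ)/def2-SVP. The transition state is early in both paths.

What are the distances across the two new bonds? The ortho path has C7-C5 at 2.33 Å and C8-C4 at 2.51 Å at the ortho transition state. The meta path has C7-C4 at 2.33 Å and C8-C5 at 2.51 Å at the meta transition state. How do the two new bonds of the meta path stand to each other? At the meta transition state, C7-C4 and C8-C5 are about equally far along.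

How high is each barrier? What follows is electronic energy at ωB97M-V/def2-TZVP on geometries from B3LYP-D3(BJ)/def2-SVP in the gas phase, with each barrier counted from the separated molecules, wherever nothing else is named. For the two pairings, from the meta path to the ortho path the barrier in electronic energy above the separated molecules at ωB97M-V/def2-TZVP//B3LYP-D3(BJ)/def2-SVP in the gas phase goes down by 1.2 kcal/mol, from 8.1 kcal/mol to 6.9 kcal/mol. The ortho path is favoured over the meta path, of the paths computed.

What do the two products come to, measured against the starting molecules? The reaction energy in electronic energy between the separate, relaxed molecules of the two sides at ωB97M-V/def2-TZVP//B3LYP-D3(BJ)/def2-SVP in the gas phase on the meta path, -84.7 kcal/mol, is higher than that on the ortho path, -86.0 kcal/mol.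

Where do the two transition states differ in charge? At the two ends of the diene, the two paths are about the same in the charge on C7 and the charge on C8, all at the transition state. The alkyne carbons are the place to look next. The ortho path has C4 with a charge of 0.02 e at the ortho transition state and C5 with a charge of -0.08 e. The meta path has C4 with a charge of 0.02 e at the meta transition state and C5 with a charge of -0.09 e.

And at the level of the geometries, what are the two barriers? The barrier in electronic energy above the separated molecules at B3LYP-D3(BJ)/def2-SVP in the gas phase on the meta path, 1.6 kcal/mol, is higher than that on the ortho path, 0.1 kcal/mol.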